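Next to the reacting atoms of `CNC(=O)[CH2:6][CH2:4][Se@:1](C)=[O:7]>>CNC(=O)[CH:6]=[CH2:4].C[Se:1][OH:7]` sit a methyl group on Se1 and the carbonyl carbon of a secondary amide on C6. As drawn, from left to right, this step is a selenoxide syn elimination. The reactant is an open chain with no ring and no formal charge as drawn. Read from the amide end, a methylamino nitrogen is attached to the carbonyl carbon, that carbon to the methylene carbon C6, C6 to the methylene carbon C4, and C4 to Se1. Selenium carries three drawn substituents: C4, the methyl group and the doubly bonded oxygen O7. The drawing also fixes the configuration at selenium. C6 bears two hydrogens, one of them the named H6, beside its bonds to C4 and the carbonyl carbon. C4 bears two hydrogens beside its bonds to C6 and Se1. Five named atoms take part: Se1, O7, H6, C4 and C6. No bond of the amide group or of either methyl group stands among the changes. One bond forms, H6-O7, and two bonds break, H6-C6 and C4-Se1. C6-C4 rises to a double bond, and Se1-O7 drops to a single bond. One molecule gives two. The amide product has a new carbon-carbon double bond on its carbonyl carbon, with C4 now a terminal methylene end and C6 bearing one hydrogen. In the selenium product, Se1 bears the methyl group and a hydroxyl group made of O7 and the former H6. On geometries from B3LYP-D3(BJ)/def2-SVP throughout: electronic energies in the gas phase, with barriers from the reactant at its lowest located minimum. This step's barrier reads 20.7 kcal/mol at B3LYP-D3(BJ)/def2-SVP and 27.9 kcal/mol at ωB97M-V/def2-TZVP, a move by +7.2 kcal/mol. The class's own record, 57 steps computed alike: a median move of +7.7 kcal/mol, eight of ten from +6.2 kcal/mol to +8.8 kcal/mol: this step lies inside that span. For a next step of this class computed alike: add the class's median to the barrier at B3LYP-D3(BJ)/def2-SVP and allow for 1.5 kcal/mol: in eight of ten or more of these steps the sum lay that near the barrier at ωB97M-V/def2-TZVP. For this step too the sum came within the allowance: 28.4 kcal/mol, 0.5 kcal/mol from its barrier at ωB97M-V/def2-TZVP; without the median added the miss is 7.2 kcal/mol; this step is one of the 57 steps counted.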